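`c1ccc2c(c1)C(=O)N(C2=O)c1cc(Cl)[c:3]([cH:2]c1)[NH:4][C:6](=[O:5])c1[o:7]ccc1C`

Notes on this one: a furan ring with a methyl group carries C6 on the carbon next to O7, and C6 links through N4 to a benzene ring. That benzene ring holds a chlorine beside C3 and, opposite C3, the nitrogen of a phthalimide, an imide ring fused to a further benzene ring. Here it is: `c1ccc2c(c1)C(=O)N(C2=O)c1cc(Cl)[c:3]([cH:2]c1)[NH:4][C:6](=[O:5])c1[o:7]ccc1C`

The step is a rotation about the bond from carbon to nitrogen of an N-aryl amide. The axis is C6-N4, with O5 on the carbon end and H4 and C3 on the nitrogen end. A neural network potential named OrbMol v2 yielded geometries and energies. C3 and H4 trade places: C3 is on the side of O5 before the turn, H4 after the turn.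

The forecaster began before the turn, where H4 could sit between O7 and the chlorine and enjoy a weak contact with each, while the aryl ring stayed in line with the amide; in the gas phase those attractions pointed to a deep minimum. After the turn, it reasoned, the aryl ring was pushed toward the furan, had to twist out of plane and lost both contacts, and the methyl group beside C6 added crowding, which put the end clearly uphill, beyond the usual gap for an anilide. For the barrier it looked to the nitrogen lone pair's donation into the carbonyl, which had to break on the way up. That donation already seemed weakened, as the lone pair leaked into the electron-poor aryl ring and the furan fed the carbonyl, and this suggested a moderate climb. Losing the contacts held before the turn then added a bit on top. At the saddle point it pictured C6-N4 giving up its partial double bond as the nitrogen pyramidalized, with the axis stretching accordingly.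

Now the calculation. Values are gas-phase electronic energy, counted from the starting form. The turn crosses a 16.3 kcal/mol barrier. The path was followed from a single starting conformer. The second minimum sits 6.3 kcal/mol above the first. The same saddle point gives a barrier of 10.0 kcal/mol for the way back. On the barrier the forecaster named 17.0 kcal/mol, which is 0.7 kcal/mol too high. The guess for the end minus the start, 5.5 kcal/mol, turned out 0.8 kcal/mol too low. The potential was built to copy ωB97M-V with def2-TZVPD.

Then the geometry, atom by atom. At the saddle point C6-N4 stands at 1.44 Å; it is 1.37 Å before the turn and 1.38 Å after the turn. The guess for the axis at the transition state, 1.43 Å, turned out 0.01 Å too short. At the transition state C6-O5 is 1.21 Å; it is 1.22 Å before the turn and 1.22 Å after the turn. The sum of the three bond angles at N4 reads about 345° in the transition structure, against 360° before the turn and 359° after the turn. On the turn itself, at the saddle point the torsion angle O5-C6-N4-H4 comes to 71°; it is about 180° before the turn and about 10° after the turn. The torsion angle O5-C6-N4-C3 runs from about 0° before the turn to -65° at the saddle and to about -160° after the turn. At the saddle point both groups on N4 lean toward O5, one on each face of the carbonyl plane. The departure from flat about N4-C3 passes from about 0° before the turn to about 30° at the transition state and to about 30° after the turn. Back to the furan side: the contact H4···O7 reads 3.3 Å at the transition state, against 2.2 Å before the turn and 3.8 Å after the turn. Only one of the two ways over the top was calculated.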